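`C[CH:3]=[N+:8]=[N-:5].C[C:4]1=[CH:9]C1`

Two bonds have to be made in this case, C3-C4 and N5-C9, and none has to be cut outright. The partners are `C[CH:3]=[N+:8]=[N-:5]`, in which C3 carries a methyl group and is joined through N8 to the terminal N5, and `C[C:4]1=[CH:9]C1`, a ring of three carbon atoms whose double bond runs from the methyl-bearing C4 to C9. The whole change is written `C[CH:3]=[N+:8]=[N-:5].C[C:4]1=[CH:9]C1>>C[C@H:3]1[N:8]=[N:5][C@H:9]2C[C@@:4]12C`. The product `C[C@H:3]1[N:8]=[N:5][C@H:9]2C[C@:4]21C` holds a new ring of five atoms, built from C3, N8, N5, C9 and C4, and this ring shares its C4-C9 edge with the three-membered ring that was there from the start. As drawn, C3-N8 drops to a single bond, and C4-C9 drops to a single bond as well. The link between the two nitrogen atoms is drawn double on both sides of the arrow and is left aside in what comes next.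

At the saddle point the reacting atoms form a ring of five atoms. The drawn structures leave several things open. How long are the two new bonds where the energy reaches its top? Where on the way from the reactant end to the product end does that top lie? How high is it? Do the bond changes come in a single sweep, or does the path pause between them? And what is still unfinished close to the product end?

Two conventions are needed to read what comes. For the population analysis, the charges are IAO charges and the bond orders are of Wiberg's kind, in the IAO basis. For the energies, the level is B3LYP-D3(BJ)/def2-SVP in the gas phase and the energies are given in electronic energy, unless something else is named; a barrier is counted from the complex of the two partners.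

The path is followed from the reactant end, and the place to look at is the top of the profile, with attention to the two gaps that the partners must close, one between carbon atoms and one between nitrogen and carbon. In the calculation, 28% into the stretch of the path in which the bonds change, the electronic energy at B3LYP-D3(BJ)/def2-SVP in the gas phase stands at 11.1 kcal/mol above the complex of the two partners; C3-C4 is 2.31 Å long (bond order 0.26), N5-C9 is 2.41 Å long (0.22). As to the place of this point on the way, judged by how far the bond changes have come, the transition state is early. The height of the profile there is the barrier of the step: the path's own level yields a barrier of 11.1 kcal/mol in electronic energy above the complex of the two partners at B3LYP-D3(BJ)/def2-SVP in the gas phase. A single-point refinement on the same geometries returns a barrier of 13.2 kcal/mol in electronic energy above the complex of the two partners at ωB97M-V/def2-TZVP//B3LYP-D3(BJ)/def2-SVP in the gas phase.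

The question of a pause on the far side of the top is settled by the course of the bond orders: along the path the bonds change in one stage. How the two new bonds stand relative to one another can be read only from their individual markers. For the carbon-carbon contact, C3-C4 is half changed at 43% of the stretch of the path in which the bonds change. For the nitrogen-carbon contact, N5-C9 is half changed at 51% of that stretch.

What remains is the product end. There the things to inspect are whether the two new links of the five-membered ring have reached lengths of ordinary single bonds, and where the energy stands relative to the starting complex. Computed close to the end of the stretch, 97% into the stretch of the path in which the bonds change, the electronic energy at B3LYP-D3(BJ)/def2-SVP in the gas phase stands at 45.5 kcal/mol below the complex of the two partners; C3-C4 is 1.56 Å long (bond order 0.95), N5-C9 is 1.65 Å long (0.91).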